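Student: How does this open chain close to the four-membered ring, and how high is the climb?

Start with what the drawing tells you. The reactant is `N/[CH:2]=[CH:7]\[C:6](O)=[CH2:8]`, a chain of four carbon atoms, C2, C7, C6 and C8. An amino group sits on the end carbon C2. A hydroxy group sits on the inner carbon C6. C8 is a bare methylene end. The product is `N[C@H:2]1[CH2:8][C:6](O)=[CH:7]1`, a ring of four carbon atoms in which C2 still carries the amino group and C6 still carries the hydroxy group. Comparing the two drawings gives the list of changes. C2-C8 forms, and this is the one new bond. C6-C8 drops to a single bond. C6-C7 rises to a double bond. C7-C2 drops to a single bond. The reacting atoms make a ring of four atoms at the transition state.

Now, what would one expect from the structures alone? A forecaster who saw only the drawings reasoned that a conjugated chain is traded for a small ring, so that the product should lie above the reactant. The forecaster concluded that the transition state would therefore be late. It reasoned that closing such a ring against a rising slope should cost a high barrier, and it thought that the two lone-pair groups would trim that barrier somewhat. The forecaster also argued that the twisting of the two ends is coupled to the one new bond, so that the path should run in one stage.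

Let us walk along the path and keep our eyes on the two ends of the chain. Two conventions are needed for that. For the energies, energies are given in electronic energy at B3LYP-D3(BJ)/def2-SVP in the gas phase, unless something else is named, and a barrier is counted from the minimum at the reactant end of the path. For the bonds, by bond order is meant the Wiberg bond order in the IAO basis.

Look at the gap between C2 and C8 on the way to the top: 27% into the stretch of the path in which the bonds change, the electronic energy at B3LYP-D3(BJ)/def2-SVP in the gas phase stands at 46.8 kcal/mol above the minimum at the reactant end of the path; C2-C8 is 2.40 Å long (bond order 0.30).

Where is the top itself? The calculation places it as follows: the transition state lies at 43% of the stretch of the path in which the bonds change. On that question of position, the blind forecast that the transition state would be late does not hold: judged by how far the bond changes have come, the transition state is central.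

How high is it there? The calculation gives a barrier of 50.1 kcal/mol in electronic energy above the minimum at the reactant end of the path at B3LYP-D3(BJ)/def2-SVP in the gas phase. With the second functional on the same geometry the calculation gives a barrier of 51.3 kcal/mol in electronic energy above the minimum at the reactant end of the path at ωB97M-V/def2-TZVP//B3LYP-D3(BJ)/def2-SVP in the gas phase. On the height, the blind forecast of 40.0 kcal/mol for the barrier in electronic energy above the minimum at the reactant end of the path at B3LYP-D3(BJ)/def2-SVP in the gas phase came out 10.1 kcal/mol too low.

Beyond the top, look again at the same pair of atoms, now close to the product end of the stretch: 98% into the stretch of the path in which the bonds change, the electronic energy at B3LYP-D3(BJ)/def2-SVP in the gas phase stands at 25.6 kcal/mol above the minimum at the reactant end of the path; C2-C8 is 1.75 Å long (bond order 0.88).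

What remains is the shape of the whole path, and here the blind forecast that the path would run in one stage holds: the path runs in one stage.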